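What is the barrier of the step `CC[C@@H]1[C@@H](C(=O)OC)[C@H:6]2[CH:1]=[N:8][C@:5]1(C)[N:3]=[N:9]2>>CC[C@@H]1[C@@H](C(=O)OC)[CH:6]=[CH:1][N:8]=[C:5]1C.[N:9]#[N:3]`, and how far does that number differ from level to level?

Two bonds have to break, C5-N3 and N9-C6, and none forms as drawn. In `CC[C@@H]1[C@@H](C(=O)OC)[C@H:6]2[CH:1]=[N:8][C@:5]1(C)[N:3]=[N:9]2`, C5 and C6 are the bridgeheads of the bicyclic frame. Three bridges of two atoms each join them: N3 and N9, then C1 and N8, and a carbon pair. One carbon of that pair carries the ethyl group and is bonded to C5; the other carries the ester group and is bonded to C6. The nitrogen bridge leaves as `[N:9]#[N:3]`, with N3-N9 as its triple bond. What remains is `CC[C@H]1[C:5](C)=[N:8][CH:1]=[CH:6][C@@H]1C(=O)OC`, a six-membered ring. In that ring C1-N8 drops to a single bond, C5-N8 rises to a double bond and C6-C1 rises to a double bond.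

The step drawn here, read from left to right, is a retro-Diels-Alder loss of dinitrogen from the bicyclic adduct of an azine and an alkene.

The saddle point and the minima on both sides were optimised at B3LYP-D3(BJ)/def2-SVP, and every other level here is a single point on those geometries. What does each level give for the climb and for the reaction energy, and what is its shift against the geometry's own level?

What follows is electronic energy at B3LYP-D3(BJ)/def2-SVP in the gas phase wherever nothing else is named, with each barrier counted from the reactant at its lowest located minimum. The calculation finds a barrier in electronic energy above the reactant at its lowest located minimum at B3LYP-D3(BJ)/def2-SVP in the gas phase that comes to 6.9 kcal/mol. The two sides of the step are separated by a -31.7 kcal/mol reaction energy in electronic energy between the separate, relaxed molecules of the two sides at B3LYP-D3(BJ)/def2-SVP in the gas phase.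

The first single point changes the basis set and keeps the functional. Here the step has a barrier in electronic energy above the reactant at its lowest located minimum at B3LYP-D3(BJ)/def2-TZVP//B3LYP-D3(BJ)/def2-SVP in the gas phase that comes to 5.2 kcal/mol. Its two sides are separated by a -38.4 kcal/mol reaction energy in electronic energy between the separate, relaxed molecules of the two sides at B3LYP-D3(BJ)/def2-TZVP//B3LYP-D3(BJ)/def2-SVP in the gas phase. Set beside the starting number, going from B3LYP-D3(BJ)/def2-SVP to B3LYP-D3(BJ)/def2-TZVP//B3LYP-D3(BJ)/def2-SVP, in electronic energy in the gas phase, lowers the barrier, counted from the reactant at its lowest located minimum, by 1.7 kcal/mol.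

Then comes another functional on that same basis set. This single point yields a barrier in electronic energy above the reactant at its lowest located minimum at PBE0-D3(BJ)/def2-TZVP//B3LYP-D3(BJ)/def2-SVP in the gas phase that comes to 8.8 kcal/mol. For the whole step it yields a -28.7 kcal/mol reaction energy in electronic energy between the separate, relaxed molecules of the two sides at PBE0-D3(BJ)/def2-TZVP//B3LYP-D3(BJ)/def2-SVP in the gas phase. In the same comparison, going from B3LYP-D3(BJ)/def2-SVP to PBE0-D3(BJ)/def2-TZVP//B3LYP-D3(BJ)/def2-SVP, in electronic energy in the gas phase, raises the barrier, counted from the reactant at its lowest located minimum, by 1.9 kcal/mol.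

The remaining functional appears with both basis sets, the geometry's own one taken first. That single point holds a barrier in electronic energy above the reactant at its lowest located minimum at ωB97X-D/def2-SVP//B3LYP-D3(BJ)/def2-SVP in the gas phase that comes to 11.7 kcal/mol. Across the step it holds a -29.9 kcal/mol reaction energy in electronic energy between the separate, relaxed molecules of the two sides at ωB97X-D/def2-SVP//B3LYP-D3(BJ)/def2-SVP in the gas phase. Against the starting number, going from B3LYP-D3(BJ)/def2-SVP to ωB97X-D/def2-SVP//B3LYP-D3(BJ)/def2-SVP, in electronic energy in the gas phase, raises the barrier, counted from the reactant at its lowest located minimum, by 4.8 kcal/mol.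

The final single point pairs this functional with the other basis set. It places the saddle point at a barrier in electronic energy above the reactant at its lowest located minimum at ωB97X-D/def2-TZVP//B3LYP-D3(BJ)/def2-SVP in the gas phase that comes to 10.1 kcal/mol. The two sides of the step now stand apart by a -35.9 kcal/mol reaction energy in electronic energy between the separate, relaxed molecules of the two sides at ωB97X-D/def2-TZVP//B3LYP-D3(BJ)/def2-SVP in the gas phase. In the last comparison, going from B3LYP-D3(BJ)/def2-SVP to ωB97X-D/def2-TZVP//B3LYP-D3(BJ)/def2-SVP, in electronic energy in the gas phase, raises the barrier, counted from the reactant at its lowest located minimum, by 3.2 kcal/mol.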